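`O=[C:9]1[CH2:2][C@H:5](c2ccncc2)[O:7]1>>O=[C:9]=[O:7].c1cc([CH:5]=[CH2:2])ccn1`

`N#Cc1ccc([C@@H:5]2[CH2:2][C:9](=O)[O:7]2)cc1>>N#Cc1ccc([CH:5]=[CH2:2])cc1.O=[C:9]=[O:7]`

As drawn, from left to right, either reaction is a loss of carbon dioxide from a beta-lactone ([2+2] cycloreversion to an alkene).

One group changes from one structure to the other: the group on C5. The 4-pyridyl member carries a pyridine ring there, joined through the ring carbon opposite the ring nitrogen. The 4-cyanophenyl member carries a benzene ring there, with a cyano group on the ring carbon opposite the point of attachment. The rest of the two molecules is drawn alike, apart from the opposite handedness at C5, which does not affect the barriers. Each is a lactone with a four-membered ring. In each, the carbonyl carbon C9 is bonded to the methylene carbon C2 and to the ring oxygen O7, C2 is bonded to C5, and C5 closes the ring to O7. In both reactions two bonds break, C2-C9 and C5-O7. C2-C5 rises to a double bond, and O7-C9 rises to a double bond. The changed group stands directly on C5, an atom that loses its bond to O7, and next to C2, an atom that loses its bond to C9. C9 keeps its carbonyl oxygen and leaves with O7 as carbon dioxide. The other product of each member is an alkene with a methylene end at C2 and the member's own group on C5.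

The barriers are given in electronic energy, in the gas phase; one set of geometries, from B3LYP-D3(BJ)/def2-SVP, serves both levels; a gap is called only where it is larger than 1.0 kcal/mol; the zero of both barriers is the reactant at its lowest located minimum. The 4-pyridyl member's barrier stands at 35.9 kcal/mol and the 4-cyanophenyl member's at 34.7 kcal/mol at B3LYP/def2-SVP: the 4-cyanophenyl member has the lower barrier, by 1.2 kcal/mol. For the 4-pyridyl member the barrier at B3LYP-D3(BJ)/def2-SVP is 35.2 kcal/mol, for the 4-cyanophenyl member it is 34.0 kcal/mol: the two lie 1.2 kcal/mol apart, and the 4-cyanophenyl member has the lower barrier. Going from B3LYP/def2-SVP to B3LYP-D3(BJ)/def2-SVP, the barrier of the 4-pyridyl member moves by -0.7 kcal/mol, that of the 4-cyanophenyl member by -0.7 kcal/mol: taken as the 4-cyanophenyl member's barrier less the 4-pyridyl member's, the gap is -1.2 kcal/mol before the change and after, the same to the tenth. Over 196 counted pairs, made of 106 reactions of this class, a gap moves by 0.2 kcal/mol in the median where a barrier moves by 0.7 kcal/mol (sizes alone), and by 0.4 kcal/mol or less in eight pairs of ten; where the gap is called at B3LYP/def2-SVP, in 147 pairs, the order holds at B3LYP-D3(BJ)/def2-SVP in 144, turns in none and is too close to call in 3; the count takes in this pair too. If a further pair of this class is in question, the gap at B3LYP/def2-SVP stands for the gap at B3LYP-D3(BJ)/def2-SVP, give or take 0.4 kcal/mol in eight cases of ten; the barriers themselves move at least twice as far: 0.7 kcal/mol in the median against 0.2 kcal/mol; how true either level is lies outside these numbers. This pair's own move of the gap, 0.0 kcal/mol, lies within the 0.4 kcal/mol that covers eight cases of ten; and the order stands: the lower barrier is the 4-cyanophenyl member's at B3LYP/def2-SVP and at B3LYP-D3(BJ)/def2-SVP.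

How often such an estimate holds was counted on some computed cases of the class; for further cases it may hold less often.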